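`CC/[N:5]=[C:6](\C)[N:4](C1CC1)[C:9](C)=O>>CC[N:5](/[C:6](C)=[N:4]/C1CC1)[C:9](C)=O`

`CC/[N:5]=[C:6](\C)[N:4](c1ccco1)[C:9](C)=O>>CC[N:5](/[C:6](C)=[N:4]/c1ccco1)[C:9](C)=O`

The two reactions drawn here belong to one class: read from left to right, each is a 1,3-shift of an acyl group between the two nitrogens of an amidine.

The single change between the two structures is the group on N4: the cyclopropyl member has a cyclopropyl group there, and the 2-furyl member has a 2-furyl group. The cyclopropyl group is a saturated ring of three carbons. The 2-furyl group is a five-membered ring of four carbons and one oxygen, attached through a ring carbon next to that oxygen. Each of the two reactants is an amidine with an acetyl group on one nitrogen. C6 carries a methyl group, a double bond to N5 and a single bond to N4. N5 carries an ethyl group. N4 carries the ring group and the acetyl group, whose carbonyl carbon is C9. In both members, C9-N5 forms and C9-N4 breaks. N4-C6 rises to a double bond, and C6-N5 drops to a single bond. The changed group sits directly on N4, a reacting atom that gives up its bond to C9. Each product is again an amidine. Its N5 holds the ethyl group and the acetyl group, and its N4 holds the ring group and a double bond to C6.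

Both levels are asked on one set of geometries, optimised at B3LYP-D3(BJ)/def2-SVP; either member's barrier starts from the reactant at its lowest located minimum; every barrier below is an electronic energy in the gas phase; which barrier is the lower is said only for gaps over 1.0 kcal/mol.

At B3LYP/def2-SVP one finds a barrier of 29.6 kcal/mol for the cyclopropyl member and of 24.2 kcal/mol for the 2-furyl member: the 2-furyl member has the lower one, by 5.4 kcal/mol.

At B3LYP-D3(BJ)/def2-SVP, the cyclopropyl member has a barrier of 29.9 kcal/mol and the 2-furyl member one of 24.4 kcal/mol: the 2-furyl member has the lower one, by 5.5 kcal/mol.

Going from B3LYP/def2-SVP to B3LYP-D3(BJ)/def2-SVP, the barrier of the cyclopropyl member moves by +0.3 kcal/mol, that of the 2-furyl member by +0.2 kcal/mol; the gap between the two, counted as the 2-furyl member's barrier less the cyclopropyl member's, changes from -5.4 kcal/mol to -5.5 kcal/mol, by 0.1 kcal/mol.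

Over 71 counted pairs, made of 64 reactions of this class, a gap moves by 0.6 kcal/mol in the median where a barrier moves by 0.6 kcal/mol (sizes alone), and by 0.9 kcal/mol or less in eight pairs of ten; of the 52 pairs whose gap is called at B3LYP/def2-SVP, the order is kept at B3LYP-D3(BJ)/def2-SVP by 48, turned round by none and too close to call for 4; the count holds this pair too.

If a further pair of this class is in question, take the gap at B3LYP/def2-SVP as the estimate of the gap at B3LYP-D3(BJ)/def2-SVP, usually to within 0.9 kcal/mol; the barriers themselves move no further in this class: 0.6 kcal/mol in the median against 0.6 kcal/mol; these numbers leave aside how near either level comes to the truth.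

This pair's gap moves by 0.1 kcal/mol, within the 0.9 kcal/mol that eight of ten keep; the 2-furyl member has the lower barrier at B3LYP/def2-SVP and at B3LYP-D3(BJ)/def2-SVP alike: the order holds.

How often such an estimate holds was counted on some computed cases of the class; for further cases it may hold less often.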